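`Cc1cccc([C:8](=[O:1])[CH2:9][C:4](=[O:5])[O-:3])c1`

We start with what is drawn on the board. C8 carries the ketone oxygen O1 and the aryl ring with its methyl group. Next to it stands the methylene carbon C9, and C9 is bonded on its other side to C4, the carboxylate carbon with O3 and O5. The formal negative charge sits on O3. Here is the step as drawn: `Cc1cccc([C:8](=[O:1])[CH2:9][C:4](=[O:5])[O-:3])c1>>Cc1cccc([C:8]([O-:1])=[CH2:9])c1.[C:4](=[O:5])=[O:3]`. As drawn, from left to right, this step is a loss of carbon dioxide from a beta-keto carboxylate.

Reading across the arrow, C4-C9 breaks and C4 leaves with both its oxygens as carbon dioxide. O3-C4 rises to a double bond. C9-C8 rises to a double bond, C8-O1 drops to a single bond, and the negative charge now stands on O1. No proton moves anywhere in the drawing.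

How high should this climb be? The forecaster reasoned that a carbon-carbon single bond would have to break with only the ketone carbonyl to compensate. It reasoned that no proton relay inside the molecule would be there to assist. For the product side, the forecaster reasoned that an electronic energy would leave out the entropy gain of releasing a gas. The forecaster expected carbon dioxide plus the aryl enolate to sit above the delocalized carboxylate.

Let us fix our convention before any energy goes on the board: the setting, unless another is named: electronic energy, ωB97M-V/def2-TZVP//B3LYP-D3(BJ)/ma-def2-SVP (with p functions on hydrogen), a conductor-like polarizable continuum model of water, with a barrier measured from the reactant at its lowest located minimum; the geometries were optimised in that medium too. The saddle point stands at a barrier of 24.2 kcal/mol above the reactant at its lowest located minimum, in electronic energy at ωB97M-V/def2-TZVP//B3LYP-D3(BJ)/ma-def2-SVP (with p functions on hydrogen) in a conductor-like polarizable continuum model of water. The blind forecast of 27.0 kcal/mol for the barrier in electronic energy above the reactant at its lowest located minimum at ωB97M-V/def2-TZVP//B3LYP-D3(BJ)/ma-def2-SVP (with p functions on hydrogen) in a conductor-like polarizable continuum model of water turned out 2.8 kcal/mol too high.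

That is the bare electronic energy. The same saddle point carries other numbers, and we can walk through them one kind of energy at a time. With zero-point energy included, the calculation gives a barrier of 21.7 kcal/mol above the reactant at its lowest located minimum, in electronic energy with zero-point energy at ωB97M-V/def2-TZVP//B3LYP-D3(BJ)/ma-def2-SVP (with p functions on hydrogen) in a conductor-like polarizable continuum model of water. The enthalpy of activation is the enthalpy difference between the saddle point and the reactant, with the vibrational energy of each counted beside its electronic energy. For our saddle point we write a barrier of 22.1 kcal/mol above the reactant at its lowest located minimum, in enthalpy at ωB97M-V/def2-TZVP//B3LYP-D3(BJ)/ma-def2-SVP (with p functions on hydrogen) in a conductor-like polarizable continuum model of water. Free energy is the next kind, and in its harmonic form we have a barrier of 20.8 kcal/mol above the reactant at its lowest located minimum, in free energy (harmonic, 1 atm) at ωB97M-V/def2-TZVP//B3LYP-D3(BJ)/ma-def2-SVP (with p functions on hydrogen) in a conductor-like polarizable continuum model of water. Treating the low modes after Grimme, we arrive at a barrier of 21.2 kcal/mol above the reactant at its lowest located minimum, in free energy (low modes after Grimme, 1 atm) at ωB97M-V/def2-TZVP//B3LYP-D3(BJ)/ma-def2-SVP (with p functions on hydrogen) in a conductor-like polarizable continuum model of water.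

Then comes the standard state. With the harmonic form at the other standard state, we write a barrier of 20.8 kcal/mol above the reactant at its lowest located minimum, in free energy (harmonic, 1 M) at ωB97M-V/def2-TZVP//B3LYP-D3(BJ)/ma-def2-SVP (with p functions on hydrogen) in a conductor-like polarizable continuum model of water. With the low modes after Grimme at that standard state, the board shows a barrier of 21.2 kcal/mol above the reactant at its lowest located minimum, in free energy (low modes after Grimme, 1 M) at ωB97M-V/def2-TZVP//B3LYP-D3(BJ)/ma-def2-SVP (with p functions on hydrogen) in a conductor-like polarizable continuum model of water.

Now the starting point of the count. So far the zero has been the reactant at its lowest located minimum. A second starting point is the end of the path itself, and from there we have a barrier of 24.2 kcal/mol above the minimum at the reactant end of the path, in electronic energy at ωB97M-V/def2-TZVP//B3LYP-D3(BJ)/ma-def2-SVP (with p functions on hydrogen) in a conductor-like polarizable continuum model of water.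

Where does the step lead? The step carries a reaction energy of 24.4 kcal/mol between the separate, relaxed molecules of the two sides, in electronic energy at ωB97M-V/def2-TZVP//B3LYP-D3(BJ)/ma-def2-SVP (with p functions on hydrogen) in a conductor-like polarizable continuum model of water. The blind forecast of 6.0 kcal/mol for the reaction energy in electronic energy between the separate, relaxed molecules of the two sides at ωB97M-V/def2-TZVP//B3LYP-D3(BJ)/ma-def2-SVP (with p functions on hydrogen) in a conductor-like polarizable continuum model of water turned out 18.4 kcal/mol too low. The path ends with a reaction energy of 20.7 kcal/mol between the minima at the two ends of the path, in electronic energy at ωB97M-V/def2-TZVP//B3LYP-D3(BJ)/ma-def2-SVP (with p functions on hydrogen) in a conductor-like polarizable continuum model of water. The calculation also has a reaction energy of 23.4 kcal/mol between the minima at the two ends of the path, in electronic energy at B3LYP-D3(BJ)/ma-def2-SVP (with p functions on hydrogen) in a conductor-like polarizable continuum model of water.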